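Can you take me through this reaction bond by bond?

Start with the bonds, which the drawing names for us: `O=[N+]([O-])c1cccc([C:2]2=[CH:1][C:4](=[O:7])[C:3](=[O:10])[O:6]2)c1>>O=[N+]([O-])c1cccc([C:2]([CH:1]=[C:4]=[O:7])=[O:6])c1.[C-:3]#[O+:10]`. Two have to break, O6-C3 and C3-C4, and the drawing has none forming. As drawn, from left to right, this step is a loss of carbon monoxide from a furan-2,3-dione to an alpha-oxoketene.

Now read the structures slowly. The reactant `[O:7]=[C:4]1[CH:1]=[C:2](c2cccc([N+](=O)[O-])c2)[O:6][C:3]1=[O:10]` is built on a five-membered ring holding one oxygen and four carbons. Walk round it and you meet O6, C2, C1, C4, C3 and then O6 again. C2 carries the nitrophenyl group, C4 carries O7 and C3 carries O10, each of those two oxygens as a carbonyl oxygen. Both breaking bonds end at C3, the carbon between O6 and C4. Cut them and C3 departs with O10 as `[C-]#[O+]`, and the remaining atoms make up `[O:7]=[C:4]=[CH:1][C:2](=[O:6])c1cccc([N+](=O)[O-])c1`. O6 stays bonded to C2 and C4 stays bonded to C1, so the ring opens into a chain running O6, C2, C1, C4, O7. In that drawing O6-C2 rises to a double bond, C1-C2 drops to a single bond and C4-C1 rises to a double bond, while in the carbon monoxide C3-O10 rises to a triple bond. The nitro group is drawn alike on both sides.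

To follow this along the path we need two conventions. What follows is electronic energy at B3LYP-D3(BJ)/def2-SVP in the gas phase wherever nothing else is named, with each barrier counted from the minimum at the reactant end of the path. For the bonds, the bond orders are of Wiberg's kind, in the IAO basis.

Where does the transition state lie? The transition state comes at 48% of the stretch of the path in which the bonds change. Look at the two bonds on C3 there: 48% into the stretch of the path in which the bonds change, the electronic energy at B3LYP-D3(BJ)/def2-SVP in the gas phase stands at 27.0 kcal/mol above the minimum at the reactant end of the path; O6-C3 is 2.08 Å long (bond order 0.24), C3-C4 is 2.06 Å long (0.37).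

How high is the climb? The path has a barrier of 27.0 kcal/mol in electronic energy above the minimum at the reactant end of the path at B3LYP-D3(BJ)/def2-SVP in the gas phase. Beside it stands a barrier of 26.9 kcal/mol in electronic energy above the minimum at the reactant end of the path at ωB97M-V/def2-TZVP//B3LYP-D3(BJ)/def2-SVP in the gas phase.

How far have the two breaking bonds come by that point? The two breaking bonds have made 67% of their change in bond order at the transition state, on average: by that measure (under 40% early, over 60% late) it is late; where it lies on the way, in per cent of the stretch, is another measure.

Do O6-C3 and C3-C4 go together, or does one run ahead of the other? Along the path C3-C4 lags behind O6-C3. Put as places on the path, O6-C3 reaches half of its change at 26% of the stretch of the path in which the bonds change, and C3-C4 reaches half of its change at 44% of that stretch. Along the path the bonds change in one stage.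

Stay with O6-C3 and C3-C4 and move on along the path: 98% into the stretch of the path in which the bonds change, the electronic energy at B3LYP-D3(BJ)/def2-SVP in the gas phase stands at 21.8 kcal/mol above the minimum at the reactant end of the path; O6-C3 is 2.48 Å long (bond order 0.07), C3-C4 is 2.69 Å long (0.05). The point at 98% of that stretch is not the path's end: its energy stands 4.4 kcal/mol above the minimum at the product end of the path. The step has a 17.4 kcal/mol reaction energy in electronic energy between the minima at the two ends of the path at B3LYP-D3(BJ)/def2-SVP in the gas phase.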